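Start with what sits around the reacting atoms in `CCOc1cc[n:2]cc1.C=C[CH2:4][Cl:6]>>C=C[CH2:4][n+:2]1ccc(OCC)cc1.[Cl-:6]`. N2 is the ring nitrogen of a six-membered ring, and an ethoxy group stands on the ring carbon opposite it. C4 is a methylene carbon that carries Cl6 on one side and a vinyl group on the other. The left side shows two neutral molecules. The right side shows a positively charged ring nitrogen and a chloride ion. So N2-C4 forms and C4-Cl6 breaks. As drawn, from left to right, this step is a Menshutkin-type alkylation of an azine at nitrogen by an alkyl halide.

What would you expect from these structures alone? The forecaster reasoned that the ethoxy group would push electron density onto N2 and make it a better nucleophile. The forecaster expected the vinyl group to ease the substitution at C4, and it thought the primary carbon would leave the back-side approach open. The forecaster argued that a polar medium should stabilize the transition state. It judged that these effects would bring the barrier down. Separating the two ions should cost energy, the forecaster reasoned, but the surrounding medium should recover that cost. The forecaster concluded that the step should run downhill overall.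

So how high is the barrier? You have to fix the terms before you can answer, and here energies are given in electronic energy at ωB97M-V/def2-TZVP//B3LYP-D3(BJ)/ma-def2-SVP (with p functions on hydrogen) in a conductor-like polarizable continuum model of acetonitrile, unless something else is named, and a barrier is counted from the separated molecules; the geometries were optimised in that medium too. For this saddle point the calculation finds a barrier in electronic energy above the separated molecules at ωB97M-V/def2-TZVP//B3LYP-D3(BJ)/ma-def2-SVP (with p functions on hydrogen) in a conductor-like polarizable continuum model of acetonitrile that comes to 17.4 kcal/mol. The blind forecast of 19.0 kcal/mol for the barrier in electronic energy above the separated molecules at ωB97M-V/def2-TZVP//B3LYP-D3(BJ)/ma-def2-SVP (with p functions on hydrogen) in a conductor-like polarizable continuum model of acetonitrile lies 1.6 kcal/mol over the calculated value and counts as a hit.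

What happens once you add the vibrations? With zero-point energy the saddle point stands at a barrier in electronic energy with zero-point energy above the separated molecules at ωB97M-V/def2-TZVP//B3LYP-D3(BJ)/ma-def2-SVP (with p functions on hydrogen) in a conductor-like polarizable continuum model of acetonitrile that comes to 17.5 kcal/mol. Enthalpy comes next, with a barrier in enthalpy above the separated molecules at ωB97M-V/def2-TZVP//B3LYP-D3(BJ)/ma-def2-SVP (with p functions on hydrogen) in a conductor-like polarizable continuum model of acetonitrile that comes to 17.8 kcal/mol. Now take free energy, where the harmonic treatment gives a barrier in free energy (harmonic, 1 atm) above the separated molecules at ωB97M-V/def2-TZVP//B3LYP-D3(BJ)/ma-def2-SVP (with p functions on hydrogen) in a conductor-like polarizable continuum model of acetonitrile that comes to 28.2 kcal/mol. Going from electronic energy to free energy (harmonic, 1 atm) at B3LYP-D3(BJ)/ma-def2-SVP (with p functions on hydrogen) in a conductor-like polarizable continuum model of acetonitrile raises the barrier, counted from the separated molecules, by 10.9 kcal/mol. Treat the low modes differently and you get a barrier in free energy (low modes after Grimme, 1 atm) above the separated molecules at ωB97M-V/def2-TZVP//B3LYP-D3(BJ)/ma-def2-SVP (with p functions on hydrogen) in a conductor-like polarizable continuum model of acetonitrile that comes to 29.8 kcal/mol.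

What is a standard state? It is the fixed pressure or concentration assigned to each dissolved species when its free energy is counted. Switch that reference and the harmonic treatment gives a barrier in free energy (harmonic, 1 M) above the separated molecules at ωB97M-V/def2-TZVP//B3LYP-D3(BJ)/ma-def2-SVP (with p functions on hydrogen) in a conductor-like polarizable continuum model of acetonitrile that comes to 26.3 kcal/mol. The low-mode treatment, on that same reference, gives a barrier in free energy (low modes after Grimme, 1 M) above the separated molecules at ωB97M-V/def2-TZVP//B3LYP-D3(BJ)/ma-def2-SVP (with p functions on hydrogen) in a conductor-like polarizable continuum model of acetonitrile that comes to 27.9 kcal/mol.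

From where do you count? Every barrier so far started from the separated molecules. You can also start from the minimum at the reactant end of the path, where the two partners sit as a complex. Taken from there, the calculation has a barrier in electronic energy above the complex of the two partners at ωB97M-V/def2-TZVP//B3LYP-D3(BJ)/ma-def2-SVP (with p functions on hydrogen) in a conductor-like polarizable continuum model of acetonitrile that comes to 20.7 kcal/mol. For free energy the same start gives a barrier in free energy (low modes after Grimme, 1 atm) above the complex of the two partners at ωB97M-V/def2-TZVP//B3LYP-D3(BJ)/ma-def2-SVP (with p functions on hydrogen) in a conductor-like polarizable continuum model of acetonitrile that comes to 20.6 kcal/mol. Counted from the complex of the two partners the barrier in electronic energy at B3LYP-D3(BJ)/ma-def2-SVP (with p functions on hydrogen) in a conductor-like polarizable continuum model of acetonitrile is 4.3 kcal/mol higher than counted from the separated molecules. One caution: in a basis of this size each partner borrows the other's basis functions once the two are close, which lowers the complex and the transition state by a few kcal/mol against the separated molecules (basis-set superposition).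

Where does the step lead? The path ends with a reaction energy in electronic energy between the minima at the two ends of the path at ωB97M-V/def2-TZVP//B3LYP-D3(BJ)/ma-def2-SVP (with p functions on hydrogen) in a conductor-like polarizable continuum model of acetonitrile that comes to -16.3 kcal/mol. A second figure is a reaction energy in electronic energy between the minima at the two ends of the path at B3LYP-D3(BJ)/ma-def2-SVP (with p functions on hydrogen) in a conductor-like polarizable continuum model of acetonitrile that comes to -23.8 kcal/mol. A third is a reaction energy in electronic energy between the separate, relaxed molecules of the two sides at ωB97M-V/def2-TZVP//B3LYP-D3(BJ)/ma-def2-SVP (with p functions on hydrogen) in a conductor-like polarizable continuum model of acetonitrile that comes to -13.3 kcal/mol. The blind forecast of -6.0 kcal/mol for the reaction energy in electronic energy between the separate, relaxed molecules of the two sides at ωB97M-V/def2-TZVP//B3LYP-D3(BJ)/ma-def2-SVP (with p functions on hydrogen) in a conductor-like polarizable continuum model of acetonitrile lies 7.3 kcal/mol over the calculated value.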